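How high is the barrier of this step, and how far does that number differ from one level of theory to the next?

Let us start with the drawing: `O=C[C:5]([CH:6]=[CH2:3])=[CH2:8].Clc1ccccc1[CH:9]=[O:2]>>O=C[C:5]1=[CH:6][CH2:3][C@@H:9](c2ccccc2Cl)[O:2][CH2:8]1`. In the first molecule, C5 carries the formyl group. C5 is also joined to C6, which is double-bonded to the methylene end C3, and it is double-bonded to a second methylene end, C8. In the second molecule, C9 is an aldehyde carbon with its oxygen O2, and it carries a benzene ring with a chlorine on the ring carbon next to the point of attachment. Comparing the two sides, C3-C9 forms and C8-O2 forms, so two new bonds close a six-membered ring that contains O2. C9-O2 drops to a single bond, C3-C6 and C5-C8 each drop to a single bond, and C6-C5 rises to a double bond.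

As drawn, from left to right, this step is a hetero-Diels-Alder reaction of a diene with a heterodienophile.

At the saddle point the reacting atoms form a ring of six atoms, and the shape is endo. That saddle point and the minima on both sides were optimised at B3LYP-D3(BJ)/def2-SVP; every other level here is a single point on those geometries.

Three questions are now open. How high is the barrier at the geometry's own level? What does each other level give for this same saddle point? And what separates each of those numbers from the first one?

A word on the convention: energies are given in electronic energy at B3LYP-D3(BJ)/def2-SVP in the gas phase and a barrier is counted from the separated molecules, unless something else is named. For the geometry's own level, the calculation gives a barrier that comes to 13.5 kcal/mol in electronic energy above the separated molecules at B3LYP-D3(BJ)/def2-SVP in the gas phase. A single point on the same structures yields a barrier that comes to 23.9 kcal/mol in electronic energy above the separated molecules at B3LYP/6-31G(d)//B3LYP-D3(BJ)/def2-SVP in the gas phase. The next single point delivers a barrier that comes to 11.1 kcal/mol in electronic energy above the separated molecules at PBE0-D3(BJ)/def2-SVP//B3LYP-D3(BJ)/def2-SVP in the gas phase. The remaining one brings a barrier that comes to 17.3 kcal/mol in electronic energy above the separated molecules at ωB97X-D/def2-SVP//B3LYP-D3(BJ)/def2-SVP in the gas phase.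

Now the reaction energies, in the same sequence of levels. The step as a whole has a reaction energy that comes to -28.9 kcal/mol in electronic energy between the separate, relaxed molecules of the two sides at B3LYP-D3(BJ)/def2-SVP in the gas phase. The first single point returns a reaction energy that comes to -21.6 kcal/mol in electronic energy between the separate, relaxed molecules of the two sides at B3LYP/6-31G(d)//B3LYP-D3(BJ)/def2-SVP in the gas phase. The second comes out with a reaction energy that comes to -37.9 kcal/mol in electronic energy between the separate, relaxed molecules of the two sides at PBE0-D3(BJ)/def2-SVP//B3LYP-D3(BJ)/def2-SVP in the gas phase. The third arrives at a reaction energy that comes to -34.7 kcal/mol in electronic energy between the separate, relaxed molecules of the two sides at ωB97X-D/def2-SVP//B3LYP-D3(BJ)/def2-SVP in the gas phase.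

That leaves the third question, taken barrier by barrier against the geometry's own level. In the calculation, going from B3LYP-D3(BJ)/def2-SVP to B3LYP/6-31G(d)//B3LYP-D3(BJ)/def2-SVP, in electronic energy in the gas phase, raises the barrier, counted from the separated molecules, by 10.4 kcal/mol. For the next level, going from B3LYP-D3(BJ)/def2-SVP to PBE0-D3(BJ)/def2-SVP//B3LYP-D3(BJ)/def2-SVP, in electronic energy in the gas phase, lowers the barrier, counted from the separated molecules, by 2.4 kcal/mol. And for the remaining level, going from B3LYP-D3(BJ)/def2-SVP to ωB97X-D/def2-SVP//B3LYP-D3(BJ)/def2-SVP, in electronic energy in the gas phase, raises the barrier, counted from the separated molecules, by 3.8 kcal/mol.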